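How high is the barrier of this step, and from where is it counted?

Let us begin with the drawing: `FC(F)C/[C:6](=[O+:7]/[O-:3])[CH2:2]C(F)F>>FC(F)C/[C:6]([O:7][OH:3])=[CH:2]/C(F)F`. On the left, C6 carries O7, and O7 carries the end oxygen O3. Next to C6 stands C2, which bears H2 and a difluoromethyl group. The other arm on C6 is a methylene group that also ends in a difluoromethyl group.

As drawn, from left to right, this step is a 1,4-shift of a hydrogen from the syn alkyl group of a carbonyl oxide to its end oxygen.

Comparing the two sides, the H2-O3 bond forms and the H2-C2 bond breaks. C2-C6 rises to a double bond, and C6-O7 drops to a single bond.

Now for what one might foresee from these structures. The forecaster reasoned that the barrier would come mainly from the partial breaking of H2-C2 and from the lost delocalization of the carbonyl oxide. It reasoned that the difluoromethyl group on C2 would stiffen that bond and raise the barrier somewhat above that of a plain dialkyl carbonyl oxide. The product was expected to gain a carbon-carbon double bond and a normal oxygen-hydrogen bond. The forecaster judged that this gain would outweigh what the carbonyl oxide gives up, and that the difluoromethyl group would erode it a little.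

Before any number, we need a convention: barriers are counted from the reactant at its lowest located minimum; unless something else is named they are given in electronic energy, in the gas phase, at ωB97M-V/def2-TZVP//B3LYP-D3(BJ)/def2-SVP. For this saddle point, the calculation gives a barrier in electronic energy above the reactant at its lowest located minimum at ωB97M-V/def2-TZVP//B3LYP-D3(BJ)/def2-SVP in the gas phase that comes to 17.1 kcal/mol. On the height of the climb, the blind forecast of 18.0 kcal/mol for the barrier in electronic energy above the reactant at its lowest located minimum at ωB97M-V/def2-TZVP//B3LYP-D3(BJ)/def2-SVP in the gas phase lies 0.9 kcal/mol over the calculated value and counts as a hit.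

You asked about the starting point, and the reactant end of the path is a zero of its own. Counting from there yields a barrier in electronic energy above the minimum at the reactant end of the path at ωB97M-V/def2-TZVP//B3LYP-D3(BJ)/def2-SVP in the gas phase that comes to 17.1 kcal/mol.

Now let us vary the level of theory. Keeping the structures of the saddle point and of the minima on both sides as B3LYP-D3(BJ)/def2-SVP gave them, the barrier in electronic energy above the reactant at its lowest located minimum in the gas phase is 18.2 kcal/mol at B3LYP-D3(BJ)/def2-SVP, 20.8 kcal/mol at B3LYP/6-31G(d), 18.8 kcal/mol at B3LYP-D3(BJ)/def2-TZVP, 17.9 kcal/mol at ωB97X-D/def2-SVP and 17.1 kcal/mol at ωB97M-V/def2-TZVP. Take the shifts one at a time. Set against B3LYP-D3(BJ)/def2-SVP, B3LYP/6-31G(d)//B3LYP-D3(BJ)/def2-SVP raises the barrier, counted from the reactant at its lowest located minimum, by 2.6 kcal/mol, both in electronic energy in the gas phase. Next, set against B3LYP-D3(BJ)/def2-SVP, B3LYP-D3(BJ)/def2-TZVP//B3LYP-D3(BJ)/def2-SVP moves the barrier, counted from the reactant at its lowest located minimum, by 0.6 kcal/mol, which counts as about the same, both in electronic energy in the gas phase. Then, set against B3LYP-D3(BJ)/def2-SVP, ωB97X-D/def2-SVP//B3LYP-D3(BJ)/def2-SVP moves the barrier, counted from the reactant at its lowest located minimum, by 0.3 kcal/mol, which counts as about the same, both in electronic energy in the gas phase.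

The continuum solvent models come last. Going from the gas phase to a conductor-like polarizable continuum model of acetonitrile at B3LYP-D3(BJ)/def2-SVP, in electronic energy, raises the barrier, counted from the reactant at its lowest located minimum, by 1.4 kcal/mol, and going from the gas phase to the SMD (solvation model based on density) continuum model of acetonitrile at B3LYP-D3(BJ)/def2-SVP, in electronic energy, moves the barrier, counted from the reactant at its lowest located minimum, by 0.9 kcal/mol, which counts as about the same. For the other solvent, going from the gas phase to a conductor-like polarizable continuum model of toluene at B3LYP-D3(BJ)/def2-SVP, in electronic energy, moves the barrier, counted from the reactant at its lowest located minimum, by 0.7 kcal/mol, which counts as about the same, and going from the gas phase to the SMD (solvation model based on density) continuum model of toluene at B3LYP-D3(BJ)/def2-SVP, in electronic energy, moves the barrier, counted from the reactant at its lowest located minimum, by 0.4 kcal/mol, which counts as about the same.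

Finally, where does the step lead? The path ends with a -19.3 kcal/mol reaction energy in electronic energy between the minima at the two ends of the path at ωB97M-V/def2-TZVP//B3LYP-D3(BJ)/def2-SVP in the gas phase. The molecules show a -19.3 kcal/mol reaction energy in electronic energy between the separate, relaxed molecules of the two sides at ωB97M-V/def2-TZVP//B3LYP-D3(BJ)/def2-SVP in the gas phase. The calculation also has a -15.8 kcal/mol reaction energy in electronic energy between the minima at the two ends of the path at B3LYP-D3(BJ)/def2-SVP in the gas phase. The blind forecast of -17.0 kcal/mol for the reaction energy in electronic energy between the separate, relaxed molecules of the two sides at ωB97M-V/def2-TZVP//B3LYP-D3(BJ)/def2-SVP in the gas phase lies 2.3 kcal/mol over the calculated value.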